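Look at the reacting atoms in `CC(=O)[CH:7]=[N+:2]=[N-:3].C1CC[C:1](=[S:5])C1>>CC(=O)[C@H:7]1[N:2]=[N:3][C:1]2(CCCC2)[S:5]1`: C7 carries one hydrogen and a carbonyl group with its methyl, and C1 sits in a five-membered carbon ring, with S5 doubly bonded to it. The step drawn here, read from left to right, is a 1,3-dipolar cycloaddition of a diazo compound to a thiocarbonyl group. Which atoms carry formal charge? In the diazo molecule, you see the chain C7, N2, N3 with the positive charge on N2 and the negative charge on N3. Which bonds must form? Two: C7-S5 forms and N3-C1 forms, so each end of the chain takes one atom of the thiocarbonyl group. And the drawn double bonds at those atoms? C7-N2 drops to a single bond, and S5-C1 drops to a single bond. What does C1 look like in the product? It belongs to two rings, the carbon ring and the new five-membered ring of C7, N2, N3, C1 and S5, and it bears S5 and N3 beside its two ring carbons. C7 now bears S5, N2, its hydrogen and the carbonyl group, and the product is drawn with a defined configuration at that centre.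

The zero of every barrier is the separated molecules; every structure stays as optimised in the gas phase; a solvent model changes the energy alone; the level is B3LYP-D3(BJ)/def2-SVP throughout, and the kind of energy is electronic. This step has a barrier of 7.0 kcal/mol in the gas phase and one of 8.5 kcal/mol in a conductor-like polarizable continuum model of toluene, and the shift is +1.5 kcal/mol. Across the 46 steps counted in this class, eight of ten shifts lie from +0.4 kcal/mol to +1.4 kcal/mol, around a median of +0.9 kcal/mol; this step belongs to those counted and lies above that span. For a further step that belongs to this class, add 0.9 kcal/mol to the value in the gas phase, and the result estimates that step's barrier in the conductor-like model of toluene, plus or minus 0.5 kcal/mol, the farthest that the span runs from its median; the margin tells how well the one medium's barrier can stand in for the other's, nothing on the continuum model's accuracy; the margin of this class is larger than half of its median shift (0.5 kcal/mol against 0.9 kcal/mol): in eight of ten counted steps the barrier shifts the same way, by +0.4 kcal/mol at one end and +1.4 kcal/mol at the other. Carried out on this step, the rule gives 7.0 kcal/mol plus 0.9 kcal/mol, that is 7.9 kcal/mol, beside 8.5 kcal/mol computed in the conductor-like model of toluene, so that 0.6 kcal/mol lies between the two, outside the margin; with nothing added the gap would be 1.5 kcal/mol.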